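What does a change of calculation do to the barrier of this step, and what do I allow for on the next step of its kind?

Let us start with the groups at the reacting atoms in `N[CH:7]=[CH2:1].N#C[CH:4]=O>>N#C[C:4](=O)[CH2:1][CH2:7]N`: an amino group sits on C7, one end of the alkene, and C1 at the other end is a plain methylene, while C4 of the aldehyde carries the carbonyl oxygen, a cyano group and the hydrogen H4. Sorted by what happens to the bonds, this step stands with steps that start from two molecules, from a public data set, recomputed alike, in which likewise a carbon-carbon bond forms, a carbon-hydrogen bond forms, a carbon-hydrogen bond breaks and a carbon-carbon double bond becomes a single bond. The class takes in which changing bonds share an atom and leaves out all else in a structure; in size the members go up to 10 non-hydrogen atoms.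

One molecule is therefore aminoethene, with its double bond between C1 and C7, and the other is formyl cyanide. Four atoms react: C1 and C7 from the alkene, C4 and H4 from the aldehyde. The bond C4-H4 breaks, and the bond C7-H4 forms at the carbon with the amino group. C4 joins the methylene end, where C1-C4 is a new bond, and C1-C7 drops to a single bond. At the saddle point, C1, C4, H4 and C7 form a ring of four atoms. The product is a ketone with an open chain: C4 now bears the cyano group and C1, and C7 is a methylene that carries the amino group.

Electronic energies in the gas phase, barriers from the separated molecules; both levels on geometries from B3LYP-D3(BJ)/def2-SVP. From B3LYP/def2-SVP to B3LYP-D3(BJ)/def2-SVP this step's barrier goes from 33.1 kcal/mol to 28.0 kcal/mol: by -5.1 kcal/mol. Over 86 steps of the class, computed alike, that change has a median of -5.7 kcal/mol; its middle eight tenths run from -7.4 kcal/mol to -4.2 kcal/mol: this step lies inside that span. The barrier at B3LYP/def2-SVP with the class's median added came within 1.7 kcal/mol of the barrier at B3LYP-D3(BJ)/def2-SVP in eight of ten or more of these steps: allow for as much on a next step of the class. Taken as it is, this step's barrier at B3LYP/def2-SVP misses the one at B3LYP-D3(BJ)/def2-SVP by 5.1 kcal/mol; adding the median gives 27.4 kcal/mol and leaves 0.6 kcal/mol: within the allowance. The 86 steps counted include this step.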